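`C=[C:5](C/[CH:6]=[C:7](\N)O)[CH2:8]O`

Start with the ring of four reacting atoms at the saddle point, C5, C6, C7 and C8, which holds every bond change of this step: `C=[C:5](C/[CH:6]=[C:7](\N)O)[CH2:8]O>>C=[C:5]1C[C@@H:6]1[C@@:7](N)(O)[CH2:8]O`. The steps classed with this one are steps that start from one molecule, taken from a public data set and computed anew; they share one pattern of bonds with it: two carbon-carbon bonds form, a carbon-carbon bond breaks and a carbon-carbon double bond becomes a single bond. In the steps of one class the same bonds change and the same ones share an atom; the members have at most 10 non-hydrogen atoms.

What do you start from? A single open-chain molecule with two carbon-carbon double bonds. C5 carries a terminal methylene group through its double bond, a hydroxymethyl group through C8, and a methylene link that leads to C6. C6 bears one hydrogen and is double-bonded to C7, and C7 carries an amino group and a hydroxyl group. C8 has two hydrogens and its own hydroxyl group.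

Which bonds have to change? C8-C5 breaks and C8-C7 forms, and the hydroxymethyl group is then bonded to C7. C5-C6 forms, and C7-C6 drops to a single bond.

What is new in the product? A three-membered carbon ring made of C5, C6 and the methylene carbon that links them. C6 is now a ring carbon with one hydrogen, and C7, outside the ring, bears the amino, hydroxyl and hydroxymethyl groups. Both C6 and C7 are drawn as stereocentres.

B3LYP-D3(BJ)/def2-SVP, gas phase, for energies, geometries and harmonic frequencies alike; in this class one molecule passes through the saddle point, and both barriers count from the minimum at the reactant end of the path. The energy that vibrations keep at absolute zero, the zero-point energy, differs between starting point and saddle point: that difference is added to the electronic barrier. This step's barrier goes from 98.5 kcal/mol in electronic energy to 95.1 kcal/mol with zero-point energy: by -3.4 kcal/mol. -2.0 kcal/mol is the median correction over 257 of the class's steps, and -3.1 kcal/mol to -1.3 kcal/mol holds four in five of them; the step told here lies under that range. Taking 2.0 kcal/mol off the electronic barrier of each of these steps gave the one with zero-point energy to within 1.1 kcal/mol in at least four cases in five: the margin to keep. On this step the rule predicts 96.5 kcal/mol, the calculation finds 95.1 kcal/mol, 1.4 kcal/mol away, outside the margin.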